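How do I read the step `[O:3]=[CH2:8].CC(N)(N)[NH:4][CH3:5]>>[OH:3][CH3:8].CC(N)(N)[N:4]=[CH2:5]`, and how far apart do two kinds of calculation put its barrier?

The bonds to be made are C8-H5 and O3-H4, and the bonds to be broken are C5-H5 and N4-H4. A carbon-hydrogen bond forms, a hydrogen-oxygen bond forms, a carbon-hydrogen bond breaks, a hydrogen-nitrogen bond breaks, a carbon-nitrogen single bond becomes a double bond and a carbon-oxygen double bond becomes a single bond: this step and the other members of its class, steps that start from two molecules, taken from a public data set and computed anew, share this pattern of bonds. The sorting looks at the changing bonds and at which of them share an atom, at nothing beyond in the molecules; the members hold up to 9 non-hydrogen atoms.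

Let us take the two molecules in turn. One of them, `[CH2:8]=[O:3]`, is formaldehyde: C8 carries two hydrogens and a double bond to O3, and O3 carries nothing else. The other, `[CH3:5][NH:4]C(C)(N)N`, is an amine. Its N4 is a secondary nitrogen with three single bonds: one to H4, one to the methyl carbon C5, and one to a carbon that holds a methyl group and two amino groups. H5 is one of the three hydrogens on C5. The two hydrogens that change partners sit on neighbouring atoms of the amine, and they go to neighbouring atoms of formaldehyde: H5 lands on C8 and the former H4 on O3. C5-N4 rises to a double bond, and C8-O3 drops to a single bond. At the saddle point the reacting atoms form a ring of six atoms. The products are methanol, `[CH3:8][OH:3]`, whose C8 bears three hydrogens and whose O3 bears the former H4, and an imine, `[CH2:5]=[N:4]C(C)(N)N`, whose N4 bears no hydrogen and whose C5 bears two.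

Gas phase, electronic energies, barriers from the separated molecules; the geometries come from B3LYP-D3(BJ)/def2-SVP. Between B3LYP/def2-SVP and B3LYP-D3(BJ)/def2-SVP this step's barrier moves by -4.6 kcal/mol: from 28.7 kcal/mol to 24.1 kcal/mol. Among the 47 steps of its class computed alike the median move is -4.5 kcal/mol; between -6.1 kcal/mol and -3.6 kcal/mol lie eight of ten: this step lies inside that span. The barrier at B3LYP-D3(BJ)/def2-SVP of a next step computed alike is estimated by its barrier at B3LYP/def2-SVP with the class's median added, give or take 1.6 kcal/mol: of the steps counted, eight of ten or more bear that out. This step itself: 28.7 kcal/mol at B3LYP/def2-SVP against 24.1 kcal/mol at B3LYP-D3(BJ)/def2-SVP, 4.6 kcal/mol apart; with the median added 24.2 kcal/mol, 0.1 kcal/mol apart: within the allowance. This step is itself among the 47 steps counted.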